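On the left of `C[c:4]1[n:1][n:10][cH:3][n:5][n:9]1.CO/[CH:11]=[CH:6]/[N+](=O)[O-]>>CO[C@H:11]1[C@H:3]2[N:10]=[N:1][C@:4](C)([N:9]=[N:5]2)[C@@H:6]1[N+](=O)[O-]`, a methyl group sits on C4 of a six-membered ring of four nitrogen atoms and two carbon atoms, and C3, across that ring, carries a hydrogen atom. In the alkene, C11 bears a methoxy group and C6 a nitro group. Reading across the arrow, the carbon with the nitro group meets the carbon with the methyl group, and the carbon with the methoxy group meets the carbon with the hydrogen atom. Two bonds form, C4-C6 and C3-C11. C6-C11 drops to a single bond. The ring bonds C4-N1, C4-N9, N5-C3 and N10-C3 each drop to a single bond, and N1-N10 and N9-N5 each rise to a double bond. In the product, C3 and C4 are linked through three bridges of two atoms each: N10 and N1, N5 and N9, C11 and C6.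

As drawn, from left to right, this step is a Diels-Alder reaction of an azine with an alkene.

The saddle point of this step and the minima on both sides of it were optimised at B3LYP-D3(BJ)/def2-SVP, in gas phase; every other level in this discussion is a single point on those geometries. Several questions are open. How high does the saddle point lie above the separated molecules at the level of the optimisation? What value does each single-point level assign to that barrier, and to the energy of the whole step? What follows is electronic energy at B3LYP-D3(BJ)/def2-SVP in the gas phase wherever nothing else is named, with each barrier counted from the separated molecules. In the calculation, the step as drawn has a barrier of 16.7 kcal/mol above the separated molecules, in electronic energy at B3LYP-D3(BJ)/def2-SVP in the gas phase. The single points come next, taken one functional after another. The first of them arrives at a barrier of 21.9 kcal/mol above the separated molecules, in electronic energy at M06-2X/def2-TZVP//B3LYP-D3(BJ)/def2-SVP in the gas phase. A second single point on that saddle point yields a barrier of 17.7 kcal/mol above the separated molecules, in electronic energy at PBE0-D3(BJ)/def2-TZVP//B3LYP-D3(BJ)/def2-SVP in the gas phase. The third yields a barrier of 19.6 kcal/mol above the separated molecules, in electronic energy at ωB97X-D/def2-SVP//B3LYP-D3(BJ)/def2-SVP in the gas phase.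

Now the two ends of the step. What energy separates the relaxed product from the two relaxed starting molecules? The optimised minima have a reaction energy of -11.2 kcal/mol between the separate, relaxed molecules of the two sides, in electronic energy at B3LYP-D3(BJ)/def2-SVP in the gas phase. Single points on those minima assign a reaction energy of -12.8 kcal/mol between the separate, relaxed molecules of the two sides, in electronic energy at M06-2X/def2-TZVP//B3LYP-D3(BJ)/def2-SVP in the gas phase. The next of them assigns a reaction energy of -15.8 kcal/mol between the separate, relaxed molecules of the two sides, in electronic energy at PBE0-D3(BJ)/def2-TZVP//B3LYP-D3(BJ)/def2-SVP in the gas phase. The remaining one assigns a reaction energy of -15.9 kcal/mol between the separate, relaxed molecules of the two sides, in electronic energy at ωB97X-D/def2-SVP//B3LYP-D3(BJ)/def2-SVP in the gas phase.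

How far does each single-point barrier stand from the barrier at the level of the optimisation? Taken in the order used above, set against B3LYP-D3(BJ)/def2-SVP, M06-2X/def2-TZVP//B3LYP-D3(BJ)/def2-SVP raises the barrier, counted from the separated molecules, by 5.2 kcal/mol, both in electronic energy in the gas phase. Next, set against B3LYP-D3(BJ)/def2-SVP, PBE0-D3(BJ)/def2-TZVP//B3LYP-D3(BJ)/def2-SVP moves the barrier, counted from the separated molecules, by 1.0 kcal/mol, which counts as about the same, both in electronic energy in the gas phase. Finally, set against B3LYP-D3(BJ)/def2-SVP, ωB97X-D/def2-SVP//B3LYP-D3(BJ)/def2-SVP raises the barrier, counted from the separated molecules, by 2.9 kcal/mol, both in electronic energy in the gas phase.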